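`COc1cccc([C@@:6]2(C)[CH2:7][N:8](C)[C:2]2=O)c1`

The bonds that have to break are C6-C2 and C7-N8 of the reaction `COc1cccc([C@@:6]2(C)[CH2:7][N:8](C)[C:2]2=O)c1>>COc1cccc([C:6](C)=[CH2:7])c1.C[N:8]=[C:2]=O`. As drawn, from left to right, this step is a [2+2] cycloreversion of a beta-lactam to an alkene and an isocyanate. The reactant is a single molecule built on a four-membered ring of C2, C6, C7 and N8. C2 is the carbonyl carbon of the lactam, with its oxygen outside the ring, and it is bonded to N8 and to C6. N8 is the lactam nitrogen and bears a methyl group. C7 is a methylene carbon between N8 and C6. C6 is the quaternary stereocentre of the molecule: beyond C2 and C7 it bears a methyl group and an aryl group, a phenyl ring with a methoxy group in the meta position. The two ring bonds that break lie opposite each other, so the ring opens into two fragments, with C6 and C7 in one and N8 and C2 in the other. C6-C7 rises to a double bond, with C6 bearing the methyl and aryl groups and C7 a terminal methylene; the alkene has no stereocentre. N8-C2 rises to a double bond, and C2 now stands between N8 and its oxygen with a double bond to each, in methyl isocyanate. Both barriers count from the reactant at its lowest located minimum, at B3LYP-D3(BJ)/def2-SVP in the gas phase, with geometries and harmonic frequencies of that level; in this class one molecule passes through the saddle point. Zero-point energy is what a molecule's vibrations keep at absolute zero; a barrier takes in its change from starting point to saddle point. This step has an electronic barrier of 59.3 kcal/mol; with zero-point energy it stands at 56.1 kcal/mol: a correction of -3.2 kcal/mol. Over 46 counted steps of the class: a median correction of -3.3 kcal/mol, -3.5 kcal/mol to -2.5 kcal/mol for four in five; this step's correction lies inside that range. Take 3.3 kcal/mol off a further step's electronic barrier to estimate its barrier with zero-point energy; of the class's counted steps at least four in five lay within the margin, 0.8 kcal/mol. Here: 59.3 kcal/mol less 3.3 kcal/mol leaves 56.0 kcal/mol, against 56.1 kcal/mol computed: 0.1 kcal/mol apart, inside the margin.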